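The groups on and next to the reacting atoms can be read straight off the drawing: `COc1ccccc1[C:2]1=[CH:1][CH2:9][O:3][S@@:6](=O)[CH2:7]1>>COc1ccccc1[C:2]([CH:1]=[CH2:9])=[CH2:7].O=[S:6]=[O:3]`. The step drawn here, read from left to right, is a retro-hetero-Diels-Alder loss of sulfur dioxide from a sultine to a diene.

The reactant `COc1ccccc1[C:2]1=[CH:1][CH2:9][O:3][S@@:6](=O)[CH2:7]1` is a six-membered ring of C2, C1, C9, O3, S6 and C7. C2 carries the aryl group, a benzene ring with a methoxy group ortho to the carbon bonded to C2. C1 bears one hydrogen and is double-bonded to C2. C9 and C7 are both methylene carbons: C9 stands between C1 and O3, C7 between S6 and C2. S6 is bonded to O3 and C7 in the ring, carries one further oxygen outside the ring by a double bond, and is a stereocentre as drawn.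

Two ring bonds are lost: C7-S6 breaks and C9-O3 breaks. The ring opens on both sides of the sulfur-oxygen unit, and that unit leaves with its outer oxygen. O3-S6 rises to a double bond, which gives sulfur dioxide, `O=[S:6]=[O:3]`, with two double bonds at S6. In the carbon fragment, C7-C2 rises to a double bond, C1-C9 rises to a double bond, and C2-C1 drops to a single bond. So `[CH2:9]=[CH:1][C:2](=[CH2:7])c1ccccc1OC` is an open chain of four carbons with methylene ends at C7 and C9; C2 keeps the aryl group and C1 keeps its hydrogen. At the saddle point the reacting atoms form a ring of six atoms, and its shape is endo.

Counted from the reactant at its lowest located minimum: electronic energies, gas phase, geometries from B3LYP-D3(BJ)/def2-SVP throughout. -2.3 kcal/mol: by so much this step's barrier moves from B3LYP/def2-SVP, 21.9 kcal/mol, to B3LYP-D3(BJ)/def2-SVP, 19.6 kcal/mol. The 82 steps of its class computed alike show -0.5 kcal/mol in the median for that change, eight of ten between -2.0 kcal/mol and +0.2 kcal/mol: this step lies under the lower end of that span. A small median move, -0.5 kcal/mol: what counts on a next step of this class computed alike is the allowance, 1.5 kcal/mol around the barrier at B3LYP/def2-SVP with the median added: it held in eight of ten or more of these steps. For this step the sum did not come within the allowance: 21.4 kcal/mol, 1.8 kcal/mol from its barrier at B3LYP-D3(BJ)/def2-SVP; taken as it is, the barrier at B3LYP/def2-SVP misses that at B3LYP-D3(BJ)/def2-SVP by 2.3 kcal/mol; this step is itself among the 82 steps counted.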